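`C[C:1]#[N+:9][C-:4](Cl)[CH:2]=[CH2:7]>>C[C:1]1=[N:9][C:4](Cl)=[CH:2][CH2:7]1`

`CO[C-:4]([CH:2]=[CH2:7])[N+:9]#[C:1]C>>CO[C:4]1=[CH:2][CH2:7][C:1](C)=[N:9]1`

The two reactions drawn here belong to one class: read from left to right, each is a 1,5-electrocyclisation of a C-vinyl nitrile ylide.

In both reactions the same five atoms take part: C1, which carries a methyl group, then N9, C4, C2 and the terminal methylene carbon C7. Each reactant is an open chain in that order, with a formal positive charge on N9 and a formal negative charge on C4; C2 and C7 make up the vinyl group. The one bond that forms is C1-C7, and no bond breaks. C1-N9 drops from a triple to a double bond, C2-C7 drops to a single bond and C4-C2 rises to a double bond. The chloro member carries a chlorine atom on C4, and the methoxy member carries a methoxy group, bonded through its oxygen, on that same atom. C4 is neither end of the new bond: N9 stands between it and C1, and C2 stands between it and C7. Each product is a neutral five-membered ring of C1, N9, C4, C2 and C7, with the methyl group on C1 and the chlorine atom or methoxy group on C4.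

The barriers are given at B3LYP-D3(BJ)/def2-SVP, in the gas phase, all of them; which barrier is the lower is said only for gaps over 1.0 kcal/mol; for either member a barrier is the height above the reactant at its lowest located minimum; one set of geometries, from B3LYP-D3(BJ)/def2-SVP, serves both kinds of energy, and the harmonic frequencies come from there too; the free energies are for 298.15 K, each molecule taken as an ideal gas at 1 atm. In electronic energy, the chloro member has a barrier of 13.5 kcal/mol and the methoxy member one of 10.1 kcal/mol; between the two lies a gap of 3.4 kcal/mol, the methoxy member being the lower. In free energy one finds a barrier of 14.3 kcal/mol for the chloro member and of 11.1 kcal/mol for the methoxy member: the methoxy member has the lower barrier, by 3.2 kcal/mol. The barriers move by +0.8 kcal/mol for the chloro member and by +1.0 kcal/mol for the methoxy member between electronic energy and free energy; with its sign, as the methoxy member's barrier less the chloro member's, the gap reads -3.4 kcal/mol and then -3.2 kcal/mol: a move of 0.2 kcal/mol. Across 112 counted pairs of 98 reactions in this class, a gap moves by 0.4 kcal/mol in the median where a barrier moves by 0.8 kcal/mol (sizes alone), and by 1.1 kcal/mol or less in eight pairs of ten; where the gap is called in electronic energy, in 57 pairs, the order holds in free energy in 43, turns in 1 and is too close to call in 13; this pair is one of those counted. If a further pair of this class is in question, carry the gap over from electronic energy to free energy unchanged and allow 1.1 kcal/mol, which covers eight cases of ten; a single barrier is another matter: its median move, 0.8 kcal/mol, is at least twice the gap's, 0.4 kcal/mol; the 1.1 kcal/mol comes from the spread of the gaps' moves and says nothing of the error of the harmonic treatment. With 0.2 kcal/mol, the move of this pair's gap lies within the allowance of 1.1 kcal/mol; the pair's order holds: the methoxy member has the lower barrier in electronic energy and in free energy.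

How often such an estimate holds was counted on some computed cases of the class; for further cases it may hold less often.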